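`[CH:6]#[N+:2][O-:7].CC[CH:1]=[S:5]`

What does putting chlorine in place of the hydrogen on C6 do to the addition of `[CH:6]#[N+:2][O-:7]` to `CC[CH:1]=[S:5]`? In the first molecule, C6 is triply bonded to N2, which carries the positive formal charge, and N2 is bonded to O7, which carries the negative one. In the second, C1 bears an ethyl chain and is double bonded to S5. The hydrogen member runs as `[CH:6]#[N+:2][O-:7].CC[CH:1]=[S:5]>>CC[C@@H:1]1[O:7][N:2]=[CH:6][S:5]1`. Two bonds form, C6-S5 and O7-C1, and a ring of five atoms closes, while S5-C1 drops to a single bond and C6-N2 to a double bond. The chloro member starts from `Cl[C:6]#[N+:2][O-:7]` and meets the same second molecule. Its group sits directly on C6, an atom that gains a bond, and stays there in the ring.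

Two questions are open. Does the group on C6 change the barrier? And does it touch only the bond at its own carbon, or the other new bond as well? For the energies, unless something else is named, an energy here is an electronic energy at ωB97M-V/def2-TZVP on geometries from B3LYP-D3(BJ)/def2-SVP in the gas phase, and a barrier is counted from the separated molecules. Going from the hydrogen member to the chloro member lowers the barrier in electronic energy above the separated molecules at ωB97M-V/def2-TZVP//B3LYP-D3(BJ)/def2-SVP in the gas phase by 3.9 kcal/mol, from 4.9 kcal/mol to 1.0 kcal/mol.

The bond to look at now is C6-S5, formed at the carbon that carries the group. C6-S5 at the transition state of the hydrogen member, 2.45 Å, is shorter than that bond at the transition state of the chloro member, 2.56 Å. The other new bond, O7-C1, joins the oxygen of one molecule to the carbon of the other. O7-C1 at the transition state of the hydrogen member, 2.39 Å, is shorter than that bond at the transition state of the chloro member, 2.47 Å. Lengths alone leave open how much bonding has developed at these distances. By bond order is meant the Wiberg bond order in the IAO basis, at B3LYP-D3(BJ)/def2-SVP. How far have the two new bonds come on that measure? The mean share of their change in bond order that the two forming bonds have made at the transition state of the hydrogen member, 23%, is larger than that at the transition state of the chloro member, 17%. Taken bond by bond, at the transition state of the chloro member, C6-S5 and O7-C1 are about equally far along. How evenly do the two bonds change in each member? The synchronicity at the transition state of the hydrogen member, 0.89, and that at the transition state of the chloro member, 0.93, are about the same. As for the place on the path, the transition state is early in both members.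

The hydrogen member ends in the ring `CC[C@@H:1]1[O:7][N:2]=[CH:6][S:5]1`, the chloro member in `CC[C@H:1]1[O:7][N:2]=[C:6](Cl)[S:5]1`. For the whole step, the reaction energy in electronic energy between the separate, relaxed molecules of the two sides at ωB97M-V/def2-TZVP//B3LYP-D3(BJ)/def2-SVP in the gas phase for the hydrogen member, -49.1 kcal/mol, is higher than that for the chloro member, -58.5 kcal/mol. The barrier has one further reading in the calculation, and there the barrier in electronic energy above the separated molecules at B3LYP-D3(BJ)/def2-SVP in the gas phase for the hydrogen member, 1.0 kcal/mol, is higher than that for the chloro member, -3.1 kcal/mol. Does the C6-S5 distance at the transition state go along with the barrier? In this pair the lower barrier in electronic energy above the separated molecules at ωB97M-V/def2-TZVP//B3LYP-D3(BJ)/def2-SVP in the gas phase goes with the longer C6-S5 distance at the transition state.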